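At the reactant end of the path, before any bond has started to change, stands a single molecule, the ether `C/[CH:9]=[CH:6]/[CH2:5][O:8]/[CH:2]=[CH:3]\N1CCCC1`. The step as drawn leads from it to one product, `C=C[C@H](C)[C@H](C=O)N1CCCC1`, and reads in full `C/[CH:9]=[CH:6]/[CH2:5][O:8]/[CH:2]=[CH:3]\N1CCCC1>>C[C@@H:9]([CH:6]=[CH2:5])[C@@H:3](N1CCCC1)[CH:2]=[O:8]`. The step drawn here, read from left to right, is a Claisen-type [3,3]-sigmatropic rearrangement of an allyl vinyl or allyl aryl ether, sulfide or amine.

Take the reactant atom by atom. O8 carries two carbon chains. On one side stands C5, a methylene carbon, joined to C6; C6 is joined by a double bond to C9, and C9 carries a methyl group and one hydrogen. On the other side stands C2, which carries one hydrogen and is joined by a double bond to C3. C3 carries one hydrogen and the nitrogen of a pyrrolidine ring. That ring holds five atoms, the nitrogen and four methylene carbons, and none of them is among the atoms that change their bonds. As drawn, the C6-C9 double bond is trans, with the methyl group and C5 on opposite sides, and the C3-C2 double bond is cis, with O8 and the nitrogen on the same side.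

The two ends of this chain, C3 and C9, are the carbons that meet. C3-C9 forms, and O8-C5 breaks. The remaining four bonds change order: C2-O8 rises to a double bond, C3-C2 drops to a single bond, C5-C6 rises to a double bond, and C6-C9 drops to a single bond. At the saddle point the reacting atoms C2, C3, C9, C6, C5 and O8 form a ring of six atoms, and the shape of that ring is a boat.

The product carries the same groups in new places. C2 and O8 are now an aldehyde group, attached to C3. C3 keeps its hydrogen and the pyrrolidine nitrogen, and it now also holds C9. C9 keeps its methyl group and hydrogen, and its fourth neighbour is C6, which with C5 makes a vinyl group with a methylene end. C3 and C9 are each bonded to four different groups, and the product is drawn with a defined configuration at both.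

Counted from the minimum at the reactant end of the path, the energies are electronic, at B3LYP-D3(BJ)/def2-SVP in the gas phase; how far a bond has come is measured by the share made of its change in Wiberg bond order from end to end of the path. The barrier comes to 20.6 kcal/mol, the reaction energy to -10.1 kcal/mol. The saddle point in numbers: C3-C9 2.69 Å (bond order 0.16) and O8-C5 2.14 Å (bond order 0.30). At the saddle point the two forming and breaking bonds have come 42% of their way on the mean; its class, 2,117 steps computed alike, has a median of 44%, with eight of ten from 37% to 54%: this step lies inside that span. Cut in two at their median reaction energy, -16.3 kcal/mol, these steps part so: the more downhill half has its saddle points at a median of 41%, the other half at 46%: in this class the bonds have come less far at the saddle points of the more downhill steps; this step is of the less downhill half. Three classes computed alike, in the order of their median reaction energies, each with that median and with the median of how far the bonds have come at its saddle points: a Curtius rearrangement, 165 steps: -47.7 kcal/mol, 35%; this step's class, 2,117 steps: -16.3 kcal/mol, 44%; a [2+2] cycloreversion of a beta-lactam to an alkene and an isocyanate, 34 steps: +13.8 kcal/mol, 66%. Within 10 points of the median of this step's class: there lie eight of ten or more of its steps, and so much a next step of the class has to allow for; less far the more downhill that next step is. B3LYP-D3(BJ)/def2-SVP puts this step's barrier too low: on the same geometries ωB97M-V/def2-TZVP gives 31.0 kcal/mol. At ωB97M-V/def2-TZVP the median reaction energy for the Curtius rearrangement would be about -56 kcal/mol in place of -47.7 kcal/mol.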